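Which bonds change when this ring gives up sulfur dioxide, and what sits at the atoms involved?

Let us begin with the groups around the sulfur in the reaction as drawn: `C[C:4]1=[CH:8][CH:9]=[C:3](c2ccco2)[CH2:10][S:1](=O)(=O)[CH2:6]1>>C[C:4](/[CH:8]=[CH:9]\[C:3](c1ccco1)=[CH2:10])=[CH2:6].O=[S:1]=O`. As drawn, from left to right, this step is a cheletropic loss of sulfur dioxide from a 2,7-dihydrothiepine 1,1-dioxide to a hexa-1,3,5-triene whose middle double bond is cis along the chain. The reactant has a ring of seven atoms. S1 carries two oxygens and has two ring neighbours, C10 and C6, each a methylene carbon with two hydrogens. Next to C10 stands C3, which bears a furan ring joined through the carbon beside the furan oxygen. Next to C6 stands C4, which bears a methyl group. Between C3 and C4 lie C9 and C8, each with one hydrogen, and the drawing puts double bonds at C3-C9 and C8-C4. Two bonds break, C10-S1 and C6-S1, and S1 leaves with its two oxygens as sulfur dioxide. An open chain of six carbons remains, running C10, C3, C9, C8, C4, C6, with C10 and C6 as its methylene ends. C10-C3 rises to a double bond, and C4-C6 rises to a double bond. C9-C8 rises to a double bond as well. C3-C9 drops to a single bond, and C8-C4 drops to a single bond. The structures are the gas-phase ones throughout, and a solvent model is laid on them in single-point calculations; the zero of every barrier is the reactant at its lowest located minimum; one level serves throughout, B3LYP-D3(BJ)/def2-SVP, and the energies are electronic. This step's barrier is 20.5 kcal/mol in the gas phase and 20.3 kcal/mol in a conductor-like polarizable continuum model of toluene, and the shift is -0.2 kcal/mol. In the class as counted, 137 steps, the same change of medium shifts the barrier by +0.6 kcal/mol in the median, and by +0.1 kcal/mol to +0.8 kcal/mol in eight of ten; this step belongs to those counted and lies below that span. For a further step that belongs to this class, its barrier in the gas phase plus 0.6 kcal/mol stands for the one in the conductor-like model of toluene; the margin that goes with the estimate is 0.5 kcal/mol (so far does the span reach from its median); the margin is on the shift alone, not on how true the continuum model is; with 0.5 kcal/mol of margin on 0.6 kcal/mol, eight cases of ten share the sign of the shift, while its size runs from +0.1 kcal/mol to +0.8 kcal/mol. For the step at hand, 20.5 kcal/mol plus 0.6 kcal/mol gives 21.1 kcal/mol, and the calculation in the conductor-like model of toluene has 20.3 kcal/mol, a distance of 0.8 kcal/mol, outside the margin; had nothing been added, only 0.2 kcal/mol would lie between the two: this step is served better without the rule. This step's gas-phase barrier is better taken from ωB97M-V/def2-TZVP, which on the same geometries gives 37.7 kcal/mol.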